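Study note, read straight from the drawing. The alkene partner is a vinyl ketone, `O=C(C1CC1)[CH:1]=[CH2:8]`: C1 carries the carbonyl group, whose carbon also holds a cyclopropyl ring, and C8 at the other end of the double bond is a bare methylene. The other partner, `[CH2:2]=[S+:3][O-:6]`, has a bare methylene too, C2, double-bonded to S3, and S3 carries O6; S3 is drawn with a plus charge and O6 with a minus charge. The product side is one molecule, `O=C(C1CC1)[C@@H:1]1[O:6][S:3][CH2:2][CH2:8]1`. As drawn, from left to right, this step is a 1,3-dipolar cycloaddition of a sulfine (a thiocarbonyl oxide) to an alkene. Two bonds are new on the product side: C2-C8 joins the two methylene carbons, and O6-C1 joins the sulfine oxygen to the carbon bearing the carbonyl group. Nothing is drawn as broken outright, but two double bonds are gone: C2-S3 drops to a single bond, and C8-C1 drops to a single bond. The new ring has five members, C1, O6, S3, C2 and C8, with sulfur and oxygen as neighbours. The product is drawn with no formal charges on S3 and O6. C1 is drawn as a stereocentre with one configuration, and the carbonyl group is now a substituent on the ring. Geometries, harmonic frequencies and energies are all computed at B3LYP-D3(BJ)/def2-SVP in the gas phase; each reaction energy is the difference between the separate, relaxed molecules of the two sides: what the product side has, less what the reactant side has; throughout this class two molecules become one. For this step the calculation gives a reaction energy of -46.9 kcal/mol in electronic energy and of -41.9 kcal/mol with zero-point energy: its correction is +5.0 kcal/mol. Every vibration keeps some energy even at absolute zero, its zero-point energy; where two molecules join, part of their translation and rotation turns into new vibrations, which add to the product side's zero-point energy. For the 22,029 computed steps of whatever class in which two molecules become one, the largest with 28 non-hydrogen atoms, +4.5 kcal/mol is the median correction, and from +3.4 kcal/mol to +5.6 kcal/mol lie four in five; a step of an unknown class can go by this: add 4.5 kcal/mol to its electronic reaction energy, give or take 1.1 kcal/mol. That margin comes from the classes counted, most of them cycloadditions, and holds less often outside them. +4.7 kcal/mol is the median correction of 512 counted steps of this one class; four in five of them lie from +4.3 kcal/mol to +5.1 kcal/mol; this step's own correction lies inside that range. For a further step of the class: add 4.7 kcal/mol to its electronic reaction energy to obtain the one with zero-point energy; margin 0.4 kcal/mol, as far as that range reaches from the median; neither margin says how accurate a reaction energy is at this level: each measures the spread of the correction. Worked on this step, the rule by the count of molecules gives -42.4 kcal/mol; computed: -41.9 kcal/mol; 0.5 kcal/mol apart, inside the count's margin of 1.1 kcal/mol. The class's rule yields -46.9 kcal/mol plus 4.7 kcal/mol, that is -42.2 kcal/mol, and leaves 0.3 kcal/mol to the computed -41.9 kcal/mol: inside the class's margin of 0.4 kcal/mol; on this step the class's rule is the closer of the two. The def2-SVP basis is too small for the bonds of oxidised sulfur. With the geometries unchanged, a better level, ωB97M-V/def2-TZVP, gives this step an electronic reaction energy of -37.4 kcal/mol.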